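Let us put the step on the board: `C/[N:3]=[C:7](\C1OCCO1)[O:1][c:5]1ccccc1>>C[N:3]([C:7](C1OCCO1)=[O:1])[c:5]1ccccc1`. As drawn, from left to right, this step is a Chapman rearrangement.

The forecaster pictured N3 reaching for the ring carbon C5 while C5 let go of O1, in a single move. Before we go on with that thought, we read the drawing with care. In the reactant C5 belongs to the phenyl ring and is bonded to O1. O1 is bonded to C7, and C7 carries the dioxolanyl group and a double bond to N3, which bears the methyl group. In the product N3 carries the methyl group, the phenyl ring and C7, and C7 now has a double bond to O1. So C5-N3 forms and C5-O1 breaks. Along the way O1-C7 rises to a double bond and C7-N3 drops to a single bond.

Now let us follow the forecaster on the cost of all this, with nothing computed on the board yet. The forecaster reasoned that N3, C7, O1 and C5 would have to close into a tight cycle. That cycle should bring the nitrogen lone pair onto C5 at a poor angle. The forecaster expected the phenyl ring to be disturbed as well. The forecaster judged that C5 would be a reluctant acceptor, since the ring had no withdrawing substituent to carry the negative charge building on it. The forecaster judged that the methyl group on N3 would give a decent nucleophile, no exceptional one. The dioxolanyl group on C7 was thought to help in a small way. The forecaster concluded that the step would be costly, and it guessed a figure for the barrier.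

Then we come to the transition state itself. The forecaster pictured C5 roughly midway between N3 and O1. It reasoned that atoms of similar size in an enforced near-symmetry should leave the two partial bonds at similar lengths. The forecaster expected C5-O1 to be slightly longer than C5-N3. The forecaster judged that the geometric constraint would keep the transition state near the middle of the path, despite a strong driving force toward the product.

Now we turn to the calculation. The path runs in one stage, and the saddle point on it has a single imaginary frequency of 614i cm-1. We look at what that mode does around C5: of the stretching of the two forming and breaking bonds in the imaginary mode, C5-N3 makes up 41%.

We need a convention before we write any energy on the board. Energies are given in free energy (low modes after Grimme, 1 M) at ωB97M-V/def2-TZVP//B3LYP-D3(BJ)/def2-SVP in the gas phase, unless something else is named, and a barrier is counted from the minimum at the reactant end of the path.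

For the climb out of `C/N=C(/Oc1ccccc1)C1OCCO1`, the calculation gives a barrier of 40.6 kcal/mol in free energy (low modes after Grimme, 1 M) above the minimum at the reactant end of the path at ωB97M-V/def2-TZVP//B3LYP-D3(BJ)/def2-SVP in the gas phase. The blind forecast of 38.0 kcal/mol for the barrier in free energy (low modes after Grimme, 1 M) above the minimum at the reactant end of the path at ωB97M-V/def2-TZVP//B3LYP-D3(BJ)/def2-SVP in the gas phase came out 2.6 kcal/mol too low.

The whole step, ending at `CN(C(=O)C1OCCO1)c1ccccc1`, carries a reaction energy of -16.5 kcal/mol in free energy (low modes after Grimme, 1 M) between the minima at the two ends of the path at ωB97M-V/def2-TZVP//B3LYP-D3(BJ)/def2-SVP in the gas phase.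

Next we take the geometry, bond by bond. On the oxygen side we start from C5-O1 measuring 1.39 Å at the reactant end of the path, and we arrive at C5-O1 measuring 1.75 Å at the transition state. The forecast of 1.98 Å for C5-O1 came out 0.23 Å too long.

On the nitrogen side we write down C5-N3 measuring 1.43 Å at the product end of the path for reference, and next to it C5-N3 measuring 1.88 Å at the transition state. The forecast of 1.95 Å for C5-N3 came out 0.07 Å too long, which counts as a hit. The guess that C5-O1 would be slightly longer than C5-N3 does not hold: C5-O1 is the shorter of the two at the transition state.

Lengths are one view of the saddle point, and electrons give us another. By bond order is meant the Wiberg bond order in the IAO basis, by charge the IAO charge, at B3LYP-D3(BJ)/def2-SVP. In the bonds at C5 we read C5-N3 with a bond order of 0.49 at the transition state and C5-O1 with a bond order of 0.53. In the bonds at C7 the optimised structure has O1-C7 with a bond order of 1.27 and C7-N3 with a bond order of 1.58. On the oxygen we compare -0.33 e on O1 at the reactant end of the path with -0.41 e on O1 at the transition state. On the nitrogen we compare -0.31 e on N3 at the reactant end of the path with -0.23 e on N3 at the transition state.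

How far along the path have we come at the saddle point? C5-N3 has covered 47% of the way to its product bond order, and C5-O1 has covered 45% of the way to its product bond order. On average the two forming and breaking bonds stand at 46% of their change in bond order. The blind forecast that the transition state would be central holds: this is a central transition state.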